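The forecaster could see the two drawn reactants, the drawn product, the list of bonds that change, and the level and medium asked for. It could see no energy, no length and no bond order from the calculation.

What do the structures show? The reaction is `C[C:2](=[O:6])[CH:5]=[C:8]=[O:1].C[C:7]#[CH:3]>>C[c:2]1[o:6][cH:3][c:7](C)[c:8](=[O:1])[cH:5]1`, and partner A is `C[C:2](=[O:6])[CH:5]=[C:8]=[O:1]`, which bears O1, C2, C5, O6 and C8, and partner B is `[CH:3]#[C:7]C`, which bears C3 and C7. In partner A an acetyl group and a ketene unit share the carbon C5, with O6 as the acetyl oxygen and C8 as the middle carbon of the ketene. In partner B the carbon C7 carries a methyl group and C3 carries a hydrogen. The new bonds are O6-C3 and C8-C7, and with them a six-membered ring closes, made up of O6, C2, C5, C8, C7 and C3.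

How long should the new bonds be at the saddle point? The forecaster reasoned that C8 is the electrophilic site of partner A, since two oxygens were thought to draw electron density away from it. It reasoned, mistakenly, that the methyl group on C7 would help the alkyne to carry positive charge at its other end, when in fact that group mainly stabilises positive charge on C7 itself. The forecaster expected C8-C7 to be the shorter of the two contacts. The forecaster judged O6 and C3 to be a weak pairing that would close only once the alkyne had been polarised, so O6-C3 was expected to remain long.

How high should the barrier be? The forecaster argued that an alkyne would be a stiff partner. It reasoned that the ketene unit would have to bend and that the acetyl group would have to turn into place. The forecaster thought that the methyl group on C7 would ease the climb somewhat.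

Where on the path should the saddle point lie? The forecaster pictured one new bond partly made and the other scarcely started, and it concluded that the transition state would be central.

Now the calculation, beginning with the geometry. The optimised saddle point has a single imaginary frequency of 425i cm-1, and in it the carbon-carbon contact stands as C8-C7 at 2.14 Å at the transition state. On this length, the forecast of 2.05 Å for C8-C7 came out 0.09 Å too short, which counts as a hit.

The oxygen-carbon contact is found as O6-C3 at 2.19 Å. The forecast of 2.65 Å for O6-C3 came out 0.46 Å too long.

What does the climb cost? A convention comes before any energy: what follows is electronic energy at PBE0-D3(BJ)/def2-SVP on geometries from B3LYP-D3(BJ)/def2-SVP in the gas phase wherever nothing else is named, with each barrier counted from the complex of the two partners. Counted from the free molecules, the calculation gives a 16.5 kcal/mol barrier in electronic energy above the separated molecules at B3LYP-D3(BJ)/def2-SVP in the gas phase. The split of that number into its parts is this: the 18.0 kcal/mol of electronic energy to distort partner A, the 11.5 kcal/mol of electronic energy to distort partner B and the electronic interaction energy of -13.0 kcal/mol between them add up to the barrier of 16.5 kcal/mol in electronic energy above the separated molecules at B3LYP-D3(BJ)/def2-SVP in the gas phase. From the complex, the same saddle point means a 21.0 kcal/mol barrier in electronic energy above the complex of the two partners at PBE0-D3(BJ)/def2-SVP//B3LYP-D3(BJ)/def2-SVP in the gas phase. As to this height, the blind forecast of 23.0 kcal/mol for the barrier in electronic energy above the complex of the two partners at PBE0-D3(BJ)/def2-SVP//B3LYP-D3(BJ)/def2-SVP in the gas phase came out 2.0 kcal/mol too high, which counts as a hit.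

How far have the bonds come at that point? A word on terms: by bond order is meant the Wiberg bond order in the IAO basis, by charge the IAO charge, at B3LYP-D3(BJ)/def2-SVP. For the carbon-carbon bond, C8-C7 has covered 30% of the way to its product bond order at the transition state, and for the other, O6-C3 has covered 17% of the way to its product bond order. Over both, the two forming bonds have made 23% of their change in bond order on average. Concerning the place of the saddle point on the path, the blind forecast that the transition state would be central does not hold: the saddle point is early. With the geometries unchanged, a better level, ωB97M-V/def2-TZVP, gives this step a barrier of 28.1 kcal/mol above the complex of the two partners.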